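In `[CH2:4]=[NH+:8][CH2-:9].CC(C)[C:6](C)=[CH2:3]>>CC(C)[C@@:6]1(C)[CH2:9][NH:8][CH2:4][CH2:3]1`, C6 of the alkene carries a methyl group and an isopropyl group, its partner C3 is a methylene end, and C4 and C9 of the ylide are likewise methylene ends on either side of N8, which bears one hydrogen. As drawn, from left to right, this step is a 1,3-dipolar cycloaddition of an azomethine ylide to an alkene. The left side holds two molecules: the ylide, a chain of three heavy atoms with a positive charge drawn on N8 and a negative charge on C9, and the alkene, a hydrocarbon of six carbons. The right side holds one neutral molecule, a saturated ring of five atoms with N8 as its only heteroatom. Two bonds are new there: C4-C3 forms, and C9-C6 forms. C4-N8 drops to a single bond, and C3-C6 drops to a single bond; no drawn bond is gone. C6 ends with four carbon neighbours and is drawn with one configuration. The energies are electronic, in the gas phase; a reaction energy is the difference between the separate, relaxed molecules of the two sides; one set of geometries, optimised at B3LYP-D3(BJ)/def2-SVP, serves both levels. This step's reaction energy reads -55.6 kcal/mol at B3LYP/def2-SVP and -63.5 kcal/mol at B3LYP-D3(BJ)/def2-SVP; that is a shift of -7.9 kcal/mol. For this class (449 counted steps), shifts run from -9.3 kcal/mol to -6.5 kcal/mol in eight cases of ten, with a median of -8.0 kcal/mol; among those counted, this step lies inside that span. With a further step of this class in hand, the reaction energy at B3LYP-D3(BJ)/def2-SVP is estimated as the one at B3LYP/def2-SVP less 8.0 kcal/mol, allowing 1.5 kcal/mol, that span's farthest reach from its median; what the margin covers is the shift's spread among the counted steps, not the error of either level. Applied to this step, the rule turns -55.6 kcal/mol into -63.6 kcal/mol (less 8.0 kcal/mol); the calculation at B3LYP-D3(BJ)/def2-SVP has -63.5 kcal/mol; the difference, 0.1 kcal/mol, is inside the margin.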